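`C[N+:10](=[CH2:7])[CH-:2]/[CH:9]=[C:8](/c1cccc([N+](=O)[O-])c1)[CH3:1]`

What does swapping the 3-nitrophenyl group on C8 for an acetyl group do to this hydrogen transfer?

The single change is the group on C8: a 3-nitrophenyl group in one member, an acetyl group in the other, and everything else in the two structures is identical. Look at the two reactions as drawn: `C[N+:10](=[CH2:7])[CH-:2]/[CH:9]=[C:8](/c1cccc([N+](=O)[O-])c1)[CH3:1]>>C[N:10]([CH3:7])/[CH:2]=[CH:9]\[C:8](c1cccc([N+](=O)[O-])c1)=[CH2:1]` for the 3-nitrophenyl member and `CC(=O)/[C:8](=[CH:9]/[CH-:2][N+:10](C)=[CH2:7])[CH3:1]>>CC(=O)[C:8](/[CH:9]=[CH:2]\[N:10](C)[CH3:7])=[CH2:1]` for the acetyl member. In both, H1-C1 breaks and H1-C7 forms in the same step. C1 starts as a methyl carbon on C8 and ends as a methylene end, while C7 starts as a methylene end on N10 and ends as a methyl carbon. Along the chain, C1-C8 rises to a double bond, C8-C9 drops to a single bond, C9-C2 rises to a double bond and N10-C7 drops to a single bond. N10 and C2 carry formal charges in the reactant, and both are neutral in the product.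

Now place the group. C8 is bonded to C1, the carbon that gives up H1, so the change sits right next to a bond that breaks. From C8, the path to C7 runs through C9, C2 and N10.

That leaves three questions. How high is each barrier? How far has each bond to H1 come at the transition state? What charge sits on the two carbons that share H1?

For the energies, unless something else is named, barriers are counted from the minimum at the reactant end of the path and given in electronic energy, in the gas phase, at ωB97M-V/def2-TZVP//B3LYP-D3(BJ)/def2-SVP. In the calculation, going from the 3-nitrophenyl member to the acetyl member raises the barrier in electronic energy above the minimum at the reactant end of the path at ωB97M-V/def2-TZVP//B3LYP-D3(BJ)/def2-SVP in the gas phase by 1.7 kcal/mol, from 5.1 kcal/mol to 6.8 kcal/mol.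

For the transition states, the charges are IAO charges and the bond orders are of Wiberg's kind, in the IAO basis, at B3LYP-D3(BJ)/def2-SVP. Start at the carbon next to the group, with H1-C1, and then take H1-C7. H1-C1 and H1-C7 are about equally far along at the transition state of the 3-nitrophenyl member. Likewise, at the transition state of the acetyl member, H1-C1 and H1-C7 are about equally far along. Along the path, the transition state is early in both members. Setting the members side by side, the two members are about the same in the mean share of their change in bond order that the two forming and breaking bonds have made, the charge on H1 and the synchronicity, all at the transition state.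

Now the two carbons. Next to the group, the charge on C1 at the transition state of the acetyl member, -0.34 e, is more positive than that at the transition state of the 3-nitrophenyl member, -0.37 e. At the receiving end, the charge on C7 at the transition state of the 3-nitrophenyl member, -0.29 e, is more negative than that at the transition state of the acetyl member, -0.26 e.

Where does each reaction end? The reaction energy in electronic energy between the minima at the two ends of the path at ωB97M-V/def2-TZVP//B3LYP-D3(BJ)/def2-SVP in the gas phase for the 3-nitrophenyl member, -25.3 kcal/mol, is lower than that for the acetyl member, -20.1 kcal/mol.

For comparison, the geometry calculation itself gives a barrier for the 3-nitrophenyl member of 3.3 kcal/mol in electronic energy above the minimum at the reactant end of the path at B3LYP-D3(BJ)/def2-SVP in the gas phase. Beside it stands a barrier for the acetyl member of 4.8 kcal/mol in electronic energy above the minimum at the reactant end of the path at B3LYP-D3(BJ)/def2-SVP in the gas phase.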